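`C[C:1]1([C:9](N)=[O:6])N[N:3]1[NH2:5]`

Start with the bonds, class. O6-H5 forms; N5-H5 breaks and C1-N3 breaks. Look at the starting molecule, `C[C:1]1([C:9](N)=[O:6])N[N:3]1[NH2:5]`. C1 and N3 belong to a three-membered ring, C1 carries the amide carbon C9, and N3 carries the amino nitrogen N5 with H5 on it. What does the product look like? It is `[H]/[N:5]=[N:3]/N/[C:1](C)=[C:9](/N)[OH:6]`: the small ring is open, the former H5 sits on O6, N3-N5 rises to a double bond, C9-C1 rises to a double bond, and C9-O6 drops to a single bond. At the transition state the reacting atoms form a ring of six atoms.

Two things are open. How high is the barrier? And how long does a molecule wait in front of it?

You need a convention before any energy: the level is ωB97M-V/def2-TZVP//B3LYP-D3(BJ)/def2-SVP in the gas phase and the energies are given in free energy (low modes after Grimme, 1 M), unless something else is named; a barrier is counted from the minimum at the reactant end of the path. For this step the calculation finds a barrier in free energy (low modes after Grimme, 1 M) above the minimum at the reactant end of the path at ωB97M-V/def2-TZVP//B3LYP-D3(BJ)/def2-SVP in the gas phase that comes to 18.8 kcal/mol.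

What is a rate constant here? It is what transition state theory gives for such a barrier at one temperature, for the gas phase. And a half-life? It is the time after which half of the starting molecules are left at that rate constant.

Now you can translate. Transition state theory hands you an Eyring rate constant of 4.0 x 10^-9 s-1 at 195 K (-78 °C), from the free energy (low modes after Grimme, 1 M) barrier carried to that temperature. That rate constant yields a half-life of 5.5 y at 195 K (-78 °C), from the free energy (low modes after Grimme, 1 M) barrier carried to that temperature. Such a time is counted in years. How much weight can these figures carry? Read them with this caution.

None of these times is sharper than the barrier behind it, and a barrier at this level may be off by 3 to 5 kcal/mol, which at room temperature is a factor of about 160 to 4,600 in rate.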